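Let us put the two molecules on the board, `CC(=O)/[CH:8]=[N+:9](\C)[CH2-:3]` and `N#C/[CH:7]=[CH:6]\C#N`, and read what sits on each reacting atom. C8 carries an acetyl group and one hydrogen, and it is drawn doubly bonded to N9. N9 carries a methyl group and a formal positive charge. C3, on the other side of N9, is a bare methylene end with a formal negative charge. On the other molecule, C6 and C7 each carry one cyano group and one hydrogen, and the two cyano groups are drawn cis across the double bond. The two alkene carbons bear the same groups, so the drawing offers us nothing to tell them apart.

Now the whole change on one line: `CC(=O)/[CH:8]=[N+:9](\C)[CH2-:3].N#C/[CH:7]=[CH:6]\C#N>>CC(=O)[C@H:8]1[N:9](C)[CH2:3][C@H:6](C#N)[C@@H:7]1C#N`. We draw two new bonds, C8-C7 and C3-C6, and C7-C6 and C8-N9 each drop to a single bond. The drawn product has a five-membered ring with nitrogen in it.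

Where is the fork? The bonds are the same on both paths, so the paths go by name. The exo path ends in `CC(=O)[C@@H:8]1[C@@H:7](C#N)[C@@H:6](C#N)[CH2:3][N:9]1C` and the endo path ends in `CC(=O)[C@H:8]1[C@@H:7](C#N)[C@@H:6](C#N)[CH2:3][N:9]1C`. Comparing the two structures, we see that the configuration differs at C8, while C6 and C7 are written alike. Both transition states also have the acetyl carbonyl group turned the same way, s-cis to the C8-N9 double bond.

What might tell the two apart? The forecaster thought that the acetyl group on C8 and the cyano groups would settle it. The forecaster pictured the acetyl group lying over the cyano groups on the endo path. That overlap should give a weak attraction, and it should be largely offset by repulsion between the carbonyl oxygen and the cyano nitrogens. The forecaster reasoned that the exo arrangement would keep the acetyl group away from both cyano groups. The forecaster expected that the exo transition state would be slightly but clearly the lower of the two.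

What follows is electronic energy at ωB97M-V/def2-TZVP on geometries from B3LYP-D3(BJ)/def2-SVP in the gas phase wherever nothing else is named, with each barrier counted from the separated molecules. On the two barriers, the blind forecast that the exo path would have the lower barrier does not hold: the barrier in electronic energy above the separated molecules at ωB97M-V/def2-TZVP//B3LYP-D3(BJ)/def2-SVP in the gas phase on the exo path, -7.1 kcal/mol, and that on the endo path, -6.4 kcal/mol, are about the same.

Let us set the two numbers against each other. The barrier in electronic energy above the separated molecules at ωB97M-V/def2-TZVP//B3LYP-D3(BJ)/def2-SVP in the gas phase of the endo path and that of the exo path lie 0.7 kcal/mol apart, which counts as about the same. The exo path and the endo path lie too close to name a winner.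

We leave the heights now and look inside the transition states, at the bonds being made and the atoms that carry them. Charges are IAO charges and bond orders are Wiberg bond orders in the IAO basis, at B3LYP-D3(BJ)/def2-SVP. The transition state is early in both paths. How far have the two new bonds come, and what do the four ring carbons carry? The two paths are about the same in the share of its change in bond order that C8-C7 has made, the share of its change in bond order that C3-C6 has made, the charge on C8, the charge on C3, the charge on C7 and the charge on C6, all at the transition state.

Next we walk on to the other end of each path, the two products. The reaction energy in electronic energy between the separate, relaxed molecules of the two sides at ωB97M-V/def2-TZVP//B3LYP-D3(BJ)/def2-SVP in the gas phase on the exo path, -61.2 kcal/mol, is lower than that on the endo path, -59.2 kcal/mol.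

One more pair of barriers stays on the board, from the method behind the geometries. The barrier in electronic energy above the separated molecules at B3LYP-D3(BJ)/def2-SVP in the gas phase on the exo path, -10.4 kcal/mol, and that on the endo path, -9.7 kcal/mol, are about the same.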